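I start with what is drawn. One partner is `CC=O`, with labels `C[CH:7]=[O:6]`. C7 carries a methyl group, one hydrogen and a double bond to O6. The other partner is `NONO`, with labels `NO[NH:5][OH:3]`. N5 carries H5, and it sits between two oxygens. One of them is O3, which carries H3. The other oxygen leads on to an amino group.

Now the products: `C[CH2:7][OH:6]` and `NO[N:5]=[O:3]`. Two hydrogens have to cross over. C7-H5 forms. O6-H3 forms. H5-N5 breaks. H3-O3 breaks. N5-O3 rises to a double bond. C7-O6 drops to a single bond. I count the reacting atoms: C7, O6, H3, O3, N5, H5. They make a ring of six atoms at the transition state.

What would one expect from the structures alone? The forecaster reasoned that H3 moves between two oxygens and should shift cheaply. The forecaster judged the move of H5 from nitrogen to carbon to be the hard part, since it thought a nitrogen between two oxygens gives up that hydrogen poorly. It reasoned that C7 would accept H5 only once O6 had taken H3. A path in two stages through a single saddle was therefore expected. For H5 itself, the forecaster argued that the bond to N5 should loosen before the bond to C7 appears. The forecaster thought that the demanding transfer to carbon should cost a good deal of energy, while it reasoned that the new double bond and the alcohol would keep the cost within reach. The forecaster assumed a near balance between the two sides, so it expected a central transition state.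

Now I walk the path. I fix my conventions: energies are given in electronic energy at B3LYP-D3(BJ)/def2-SVP in the gas phase, unless something else is named, and a barrier is counted from the complex of the two partners. And the bond orders are of Wiberg's kind, in the IAO basis.

I look at the four bonds to hydrogen near the reactant end. The calculation gives this much: 24% into the stretch of the path in which the bonds change, the electronic energy at B3LYP-D3(BJ)/def2-SVP in the gas phase stands at 20.2 kcal/mol above the complex of the two partners; C7-H5 is 1.78 Å long (bond order 0.07), O6-H3 is 1.42 Å long (0.21), H5-N5 is 1.04 Å long (0.84), H3-O3 is 1.03 Å long (0.66).

Where is the top? In the calculation, the transition state lies at 42% of the stretch of the path in which the bonds change. At that place I compare the two hydrogens. The calculation finds that at the transition state, O6-H3 is further along than C7-H5. It also finds that H5-N5 and C7-H5 are about equally far along at the transition state. On the position: the blind forecast that the transition state would be central holds: judged by how far the bond changes have come, the transition state is central.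

How high is the top? The calculation gives a barrier of 27.8 kcal/mol in electronic energy above the complex of the two partners at B3LYP-D3(BJ)/def2-SVP in the gas phase. Beside it stands a barrier of 40.1 kcal/mol in electronic energy above the complex of the two partners at ωB97M-V/def2-TZVP//B3LYP-D3(BJ)/def2-SVP in the gas phase. On the height: the blind forecast of 30.0 kcal/mol for the barrier in electronic energy above the complex of the two partners at B3LYP-D3(BJ)/def2-SVP in the gas phase came out 2.2 kcal/mol too high.

Next I look beyond the top, toward the product end, at the same four bonds. There the calculation shows that 73% into the stretch of the path in which the bonds change, the electronic energy at B3LYP-D3(BJ)/def2-SVP in the gas phase stands at 10.0 kcal/mol above the complex of the two partners; C7-H5 is 1.12 Å long (bond order 0.79), O6-H3 is 0.97 Å long (0.78), H5-N5 is 1.62 Å long (0.14), H3-O3 is 1.65 Å long (0.09).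

Two questions remain. What is the sequence for H5? By the calculation, H5-N5 is half changed at 51% of the stretch of the path in which the bonds change, and C7-H5 is half changed at 51% of that stretch. On that sequence: the blind forecast that H5-N5 would change before C7-H5 along the path stays open: the calculation does not settle it. And how does the path run as a whole? On its shape: the forecast that the path would run in two stages does not hold: along the path the bonds change in one stage.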